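Two bonds concern us in `C[C:9](=[S:2])[O:7][c:4]1cccc(C2CCC2)c1>>C[C:9]([S:2][c:4]1cccc(C2CCC2)c1)=[O:7]`: C4-S2 forms and C4-O7 breaks. As drawn, from left to right, this step is a 1,3 shift of an aryl group from oxygen to sulfur in O-aryl thiono compounds. Let us read the drawing slowly. C4 is a ring carbon, and the ring carries a cyclobutyl group meta to C4. O7 and S2 are both bonded to C9, which also bears a methyl group, so C4 has to pass from one end of that unit to the other. At C9 the drawing changes as well: O7-C9 rises to a double bond and C9-S2 drops to a single bond.

What do the two bonds to C4 look like along the way? On the left of the board we have C4-O7 at 1.39 Å at the reactant end of the path, and on the right we have C4-S2 at 1.78 Å at the product end of the path. The saddle point between them has 2.31 Å for C4-S2 and 1.88 Å for C4-O7 at the transition state.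

Before we ask how far each bond has come, a word on terms: the bond orders are of Wiberg's kind, in the IAO basis and the charges are IAO charges. Does either bond to C4 run ahead of the other, or do they keep pace? Where between the two ends does the saddle point lie? How many stages does the path have?

At this structure we find a bond order of 0.53 for C4-S2 at the transition state and a bond order of 0.42 for C4-O7. C4-S2 has covered 52% of the way to its product bond order, and C4-O7 has covered 55% of the way to its product bond order. C4-O7 and C4-S2 are about equally far along at the transition state. We also find a synchronicity of 0.96 at the transition state. Around C9, the calculation has a bond order of 1.49 for O7-C9 at the transition state and a bond order of 1.38 for C9-S2. The saddle point is central, and the path has a single stage.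

How does the charge on the three atoms at the centre of the exchange respond? For the oxygen we compare -0.28 e on O7 at the reactant end of the path with -0.35 e on O7 at the transition state. For the sulfur we compare -0.14 e on S2 at the reactant end of the path with -0.05 e on S2 at the transition state. For the ring carbon we compare 0.20 e on C4 at the reactant end of the path with 0.16 e on C4 at the transition state.

Now we can ask how high the pass is, and for that we need a convention: unless something else is named, barriers are counted from the reactant at its lowest located minimum and given in electronic energy, in the gas phase, at B3LYP-D3(BJ)/def2-SVP. The calculation gives a 42.3 kcal/mol barrier above the reactant at its lowest located minimum, in electronic energy at B3LYP-D3(BJ)/def2-SVP in the gas phase.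

And where does the step end? On the far side of the pass we arrive at a reaction energy that comes to -11.0 kcal/mol between the reactant and the product, each at its lowest located minimum, in electronic energy at B3LYP-D3(BJ)/def2-SVP in the gas phase.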